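Which bonds change in this step, and how far is its barrier corrected?

Start with the drawing, `C/[CH:6]=[C:9](\[C:7](N)=N\N)[NH2:2]>>C[CH:6](/[C:7](N)=N/N)[C-:9]=[NH2+:2]`. C9 bears an amino group through N2, and C6 bears a methyl group and one hydrogen. C7 bears an amino group of its own and a double bond to a nitrogen that carries a further amino group.

A carbon-carbon bond forms, a carbon-carbon bond breaks, a carbon-nitrogen single bond becomes a double bond and a carbon-carbon double bond becomes a single bond: this step and the other members of its class, steps that start from one molecule, taken from a public data set and computed anew, share this pattern of bonds. The sorting looks at the changing bonds and at which of them share an atom, at nothing beyond in the molecule; the members hold up to 10 non-hydrogen atoms.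

The reactant is a single neutral molecule, an open chain of four carbons that runs from the methyl carbon through C6 and C9 to C7, and it holds no ring as drawn. C6 and C9 share the carbon-carbon double bond, and a single bond joins C9 to C7. In this step C7-C9 breaks and C7-C6 forms, so the carbon C7 ends up bonded to C6 in place of C9. C9-C6 drops to a single bond, and C9-N2 rises to a double bond. At the saddle point C6, C7 and C9 form a three-membered ring, and N2 lies outside it. New in the product is the link from C6 to C7; C9 now has two bonded neighbours, C6 and N2, and bears a formal negative charge, and N2 bears a formal positive charge.

B3LYP-D3(BJ)/def2-SVP, gas phase, for energies, geometries and harmonic frequencies alike; in this class one molecule passes through the saddle point, and both barriers count from the minimum at the reactant end of the path. At absolute zero the vibrations still hold energy, the zero-point energy; its change up to the saddle point corrects the electronic barrier. This step's barrier goes from 67.2 kcal/mol in electronic energy to 65.1 kcal/mol with zero-point energy: by -2.1 kcal/mol. Four in five of 110 counted steps of the class show a correction from -2.6 kcal/mol to -1.6 kcal/mol, median -2.0 kcal/mol; this step's correction lies inside that range. A margin of 0.6 kcal/mol around the electronic barrier less 2.0 kcal/mol took in at least four in five of these steps: keep it for a further step. Here: 65.2 kcal/mol with the median correction, 65.1 kcal/mol by the calculation: 0.1 kcal/mol apart, inside the margin.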